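A one-step shift of a carbon from nitrogen to carbon: that is what the forecaster thought on seeing the two structures. I write the reaction down before going further: `C=[C:5](C)[N+:1]([O-:6])=[CH2:9]>>C=[C:5](C)[CH2:9][N:1]=[O:6]`.

I read the drawing myself. In the reactant N1 bears O6, the methylene C9 by a double bond, and C5. C5 also bears a methyl group and a terminal methylene by a double bond. In the product C5 is bonded to C9. So C9-C5 forms. C5-N1 breaks. The drawn double bond C9-N1 drops to a single bond. The drawn single bond N1-O6 rises to a double bond. The reacting atoms C5, N1 and C9 make a ring of three atoms.

Now the forecast. The forecaster pictured C5 bridging N1 and C9 at the transition state. It reasoned that the migrating group would have to leave a positively charged nitrogen with its bonding pair. It reasoned that the conjugation of the reactant would be given up before that of the product is gained, but it was mistaken to think the product conjugated: the saturated C9 separates the alkene from the nitroso group. The forecaster thought the alkenyl group and the methyl group could donate into the bridging site and help somewhat. Even with that help a demanding climb was expected. The forecaster judged the two sides to be close in energy. A roughly symmetric transition state should then result, it argued. The breaking bond was expected to be stretched but not gone, and the forming bond was expected to be about as distant from complete. Its guessed position was central.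

Next I look at the saddle point itself. The calculation gives 1.94 Å for C9-C5 and 1.72 Å for C5-N1 at the transition state. To judge the bonding I need a convention: bond orders are Wiberg bond orders in the IAO basis and charges are IAO charges, at B3LYP-D3(BJ)/def2-SVP on the data set's geometries. The calculation gives C9-C5 with a bond order of 0.45 at the transition state and C5-N1 with a bond order of 0.56. The two bonds that only change order come out as N1-O6 with a bond order of 1.42 and C9-N1 with a bond order of 1.30. On how much each has changed: C9-C5 stands at 46% of its change in bond order, and C5-N1 stands at 42% of its change in bond order. I note the average as well: on average the two forming and breaking bonds stand at 44% of their change in bond order.

Now I need energies. First the convention: barriers are counted from the reactant as the data set optimised it on its own; unless something else is named they are given in electronic energy, in the gas phase, at B3LYP-D3/TZVP. The saddle point and the energies, at B3LYP-D3/TZVP, come from the RGD1 data set, which assigned the saddle point to this reaction with a trained classifier and reports no path followed from it at a DFT level; ours, on the data set's geometries, are the bond orders and charges, at B3LYP-D3(BJ)/def2-SVP. For the forward direction the calculation gives a 53.4 kcal/mol barrier in electronic energy at B3LYP-D3/TZVP in the gas phase (above the reactant as the data set optimised it on its own). Between the two sides it gives a reaction energy of 2.6 kcal/mol in electronic energy at B3LYP-D3/TZVP in the gas phase (between the molecules of the two sides, each as the data set optimised it on its own). For the back reaction it gives a reverse barrier of 50.7 kcal/mol in electronic energy at B3LYP-D3/TZVP in the gas phase (above the product as the data set optimised it on its own).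

I go through the verdicts one at a time. On the position of the saddle point: the blind forecast that the transition state would be central holds: the saddle point is central. On the forming bond: the blind forecast of 2.05 Å for C9-C5 at the transition state came out 0.11 Å too long, which counts as a hit. On the breaking bond: the forecast of 1.95 Å for C5-N1 came out 0.23 Å too long. On the height of the climb: the blind forecast of 42.0 kcal/mol for the barrier in electronic energy at B3LYP-D3/TZVP in the gas phase (above the reactant as the data set optimised it on its own) came out 11.4 kcal/mol too low.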